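Let me start with what the forecaster had in front of it: the two structures, the bonds that change, the level, the medium and the questions to answer. It had no number of the calculation, so it could see neither an energy nor a distance. You are in the same position for the next few lines, so take a look at the reaction as drawn: `COC[N:8]=[N+:7]=[N-:2].N#Cc1cccc([C:9]#[CH:4])c1>>COC[n:8]1[n:7][n:2][c:9](-c2cccc(C#N)c2)[cH:4]1`

As drawn, from left to right, this step is a 1,3-dipolar cycloaddition of an azide to an alkyne. Partner A is `COC[N:8]=[N+:7]=[N-:2]`, which bears N2, N7 and N8, and partner B is `[CH:4]#[C:9]c1cccc(C#N)c1`, which bears C4 and C9.

What can you read off the drawing? In the azide, N8 carries the methoxymethyl group. N7 stands in the middle with the positive formal charge, and N2 is the terminal nitrogen with the negative one. In the alkyne, C4 is the terminal carbon and still has its hydrogen. C9 is the internal carbon and carries the aryl ring, and that ring has a cyano group meta to the alkyne. Two new bonds form, N8-C4 and N2-C9. The product has a ring of five atoms, and no bond is drawn as breaking.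

What did the forecaster make of all this? It thought the methoxymethyl group would be mildly electron donating, which is probably mistaken, since the oxygen's inductive pull tends to make this group mildly electron withdrawing. It reasoned that N8 would be the better nucleophilic end of the azide and would reach for C4 as the more electrophilic carbon. The forecaster argued that the need to rehybridize the arylated carbon C9 would make N2-C9 the longer of the two forming bonds at the transition state. It expected N8-C4 to be the shorter one.

How high should the climb be? The forecaster reasoned that the azide would have to bend and lose its linear geometry. It also reasoned that bringing two molecules together would cost a good deal of entropy. From those two costs it guessed a figure for the free-energy barrier above the separated molecules.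

And what should the transition state look like? The forecaster judged that both forming bonds would still be beyond normal bonding distance and that the alkyne would have bent only in part. It concluded that the transition state would be central.

Now turn to the calculation, and begin with the shape of the path. The path runs in one stage. The optimised structure has N8-C4 measuring 2.13 Å at the transition state. The forecast of 2.12 Å for N8-C4 turned out 0.01 Å too short, which counts as a hit. At the other end of the azide, the saddle point has N2-C9 measuring 2.27 Å. For this distance, the forecast of 2.28 Å for N2-C9 turned out 0.01 Å too long, which counts as a hit. Set those two beside the product end of the path: N8-C4 measuring 1.36 Å at the product end of the path and N2-C9 measuring 1.37 Å.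

How far have the bonds come at the saddle point? Here the bond orders are of Wiberg's kind, in the IAO basis and the charges are IAO charges, at B3LYP-D3(BJ)/def2-SVP. The new bonds carry a bond order of 0.30 for N8-C4 at the transition state and a bond order of 0.26 for N2-C9. Inside the two partners you find a bond order of 1.44 for N8-N7, a bond order of 2.17 for N7-N2 and a bond order of 2.49 for C4-C9. Put as progress, N8-C4 stands at 24% of its change in bond order, and N2-C9 stands at 20% of its change in bond order. N8-C4 and N2-C9 are about equally far along at the transition state. On average the two forming bonds stand at 22% of their change in bond order at the transition state. The blind forecast that the transition state would be central does not hold: the saddle point is early.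

Has any charge moved between the partners by then? Partner A has given up 0.04 e of charge at the transition state, and partner B has taken up 0.04 e of charge at the transition state. On the frontier orbitals, the gap from the HOMO of partner B to the LUMO of partner A at B3LYP-D3(BJ)/def2-SVP, 6.3 eV, is larger than the gap from the HOMO of partner A to the LUMO of partner B at B3LYP-D3(BJ)/def2-SVP, 5.4 eV.

That leaves the energy, and one convention comes before any figure: unless something else is named, barriers are counted from the separated molecules and given in free energy (low modes after Grimme, 1 atm), in the gas phase, at ωB97M-V/def2-TZVP//B3LYP-D3(BJ)/def2-SVP. Over the whole step, the calculation has a reaction energy of -56.9 kcal/mol at ωB97M-V/def2-TZVP//B3LYP-D3(BJ)/def2-SVP in the gas phase, in free energy (low modes after Grimme, 1 atm), between the separate, relaxed molecules of the two sides. What do the shapes of the two partners at the saddle point cost? The electronic distortion energy of partner B at B3LYP-D3(BJ)/def2-SVP in the gas phase, 9.3 kcal/mol, is smaller than that of partner A, 17.2 kcal/mol. The 17.2 kcal/mol of electronic energy to distort partner A, the 9.3 kcal/mol of electronic energy to distort partner B and the electronic interaction energy of -12.8 kcal/mol between them add up to the barrier of 13.7 kcal/mol in electronic energy above the separated molecules at B3LYP-D3(BJ)/def2-SVP in the gas phase.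

And the free-energy barrier, across the levels you have met? The barrier in free energy (low modes after Grimme, 1 atm) above the separated molecules in the gas phase, always with the saddle point and the minima on both sides as optimised at B3LYP-D3(BJ)/def2-SVP, comes to 27.8 kcal/mol at B3LYP-D3(BJ)/def2-SVP, 31.8 kcal/mol at B3LYP-D3(BJ)/def2-TZVP, 33.2 kcal/mol at M06-2X/6-311+G(d,p), 33.4 kcal/mol at ωB97X-D/6-311+G(d,p) and 33.4 kcal/mol at ωB97M-V/def2-TZVP. The blind forecast of 32.0 kcal/mol for the barrier in free energy (low modes after Grimme, 1 atm) above the separated molecules at ωB97M-V/def2-TZVP//B3LYP-D3(BJ)/def2-SVP in the gas phase turned out 1.4 kcal/mol too low, which counts as a hit.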